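The 1,3-dioxolan-2-yl member is `[CH3:6][OH:9].C[C@H](C1OCCO1)[CH:2]=[O:1]>>[CH2:6]=[O:9].C[C@H](C1OCCO1)[CH2:2][OH:1]`, and the 3-furyl member is `[CH3:6][OH:9].C[C@H](c1ccoc1)[CH:2]=[O:1]>>[CH2:6]=[O:9].C[C@H](c1ccoc1)[CH2:2][OH:1]`. Taken from left to right as drawn, the one reaction is an uncatalysed transfer of two hydrogens from an alcohol to a carbonyl group and so is the other.

One group separates the two structures: the 1,3-dioxolan-2-yl member carries a saturated five-membered ring with two oxygen atoms, joined through the ring carbon that lies between them, where the 3-furyl member carries a five-membered ring with one oxygen atom and two carbon-carbon double bonds, joined through a ring carbon that has no oxygen neighbour. On the left-hand side of each reaction stand methanol and an aldehyde, whose carbonyl carbon C2 is doubly bonded to O1. On the right-hand side stand formaldehyde and a primary alcohol bearing the changed group. The right-hand side has two bonds that the left-hand side lacks, H6-C2 and H9-O1, and the left-hand side's H6-C6 and O9-H9 are gone. C2-O1 drops to a single bond, and C6-O9 rises to a double bond. The changed group stands on none of the atoms whose bonds change. On both sides it is bonded to the carbon next to C2, and that one carbon separates it from C2.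

Reactants and products keep the structures optimised at B3LYP-D3(BJ)/def2-SVP, at whichever level their energy is computed; both reaction energies are defined alike: the difference between the separate, relaxed molecules of the two sides, with the left-hand side subtracted; which member has the lower, that is the more negative, reaction energy is said only for differences above 1.0 kcal/mol; neither the kind of energy nor the medium changes: each number is an electronic reaction energy in the gas phase. The reaction energies at M06-2X/def2-TZVP are 2.3 kcal/mol (the 1,3-dioxolan-2-yl member) and 3.9 kcal/mol (the 3-furyl member): a difference of 1.6 kcal/mol, and the 1,3-dioxolan-2-yl member lies lower. The 1,3-dioxolan-2-yl member's reaction energy at ωB97M-V/def2-TZVP amounts to 2.1 kcal/mol, the 3-furyl member's to 4.0 kcal/mol; the two differ by 1.9 kcal/mol, with the 1,3-dioxolan-2-yl member the lower. Run the 3-furyl member's reaction forwards and the 1,3-dioxolan-2-yl member's backwards, on paper: the energy of that exchange is the 3-furyl member's reaction energy less the 1,3-dioxolan-2-yl member's. From M06-2X/def2-TZVP to ωB97M-V/def2-TZVP, -0.2 kcal/mol is the shift of the 1,3-dioxolan-2-yl member's reaction energy and +0.1 kcal/mol that of the 3-furyl member's; with its sign, the difference is +1.6 kcal/mol before and +1.9 kcal/mol after the change, 0.3 kcal/mol apart. For 249 pairs from 225 reactions of the class, a reaction energy shifts by 0.2 kcal/mol in the median, a difference by 0.2 kcal/mol (sizes only); eight in ten differences change by 0.4 kcal/mol at most; for the 154 pairs that can be ranked at M06-2X/def2-TZVP, the ranking at ωB97M-V/def2-TZVP is the same in 150, reversed in none and too close to call in 4; this pair is part of that count. Looking ahead to the next pair of this class, take the difference at ωB97M-V/def2-TZVP to be its value at M06-2X/def2-TZVP: within 0.4 kcal/mol of that value eight times out of ten; of the 154 ranked pairs the ranking survives in 150; single reaction energies are shifted no more than differences in this class: 0.2 kcal/mol against 0.2 kcal/mol in the median; agreement between the two settings is counted; the accuracy of either level is a separate matter. This pair: a change of 0.3 kcal/mol in the difference, within the 0.4 kcal/mol that covers eight pairs in ten; the ranking is the same both times: the 1,3-dioxolan-2-yl member lies lower at M06-2X/def2-TZVP and at ωB97M-V/def2-TZVP.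

How often such an estimate holds was counted on some computed cases of the class; for further cases it may hold less often.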